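`C[Si](C)(C)[C:9]1=[C:7](C)[N:4](C)[C:1](=[O:2])[C:8]1=O>>C[Si](C)(C)[C:9](/[C:7](C)=[N:4]/C)=[C:8]=O.[C-:1]#[O+:2]`

`CC(=O)[C:9]1=[C:7](C)[N:4](C)[C:1](=[O:2])[C:8]1=[O:3]>>CC(=O)[C:9](/[C:7](C)=[N:4]/C)=[C:8]=[O:3].[C-:1]#[O+:2]`

Read from left to right, both reactions drawn here are of one class: each is a loss of carbon monoxide from a pyrrole-2,3-dione to an imidoylketene.

The single change between the two structures is the group on C9: a trimethylsilyl group in the trimethylsilyl member, an acetyl group in the acetyl member. Each reactant is a five-membered ring holding one nitrogen. Going round it: N4 carries a methyl group and is bonded to C1 and C7; C1 is a carbonyl carbon bearing O2; C8 is a second carbonyl carbon, bonded to C1 and C9; C7 carries a methyl group and is joined to C9 by a double bond. In both members two ring bonds break, N4-C1 and C1-C8, and no bond forms between atoms that were apart. C1 departs with O2 as carbon monoxide, and C1-O2 rises to a triple bond. In the open chain that remains, N4-C7 rises to a double bond, C9-C7 drops to a single bond and C8-C9 rises to a double bond, and C8 with its oxygen becomes the ketene end. The varied group sits on C9, an atom that keeps all its neighbours: neither breaking bond touches it. C9 is next to C8, which is lost from C1, and one atom further from N4 by way of C7. In each imidoylketene product the group still stands on C9.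

The geometries come from the gas phase for both media; for either member a barrier is the height above the reactant at its lowest located minimum; all barriers here are electronic energies from one level, B3LYP-D3(BJ)/def2-SVP; no lower barrier is named where the two lie within 1.0 kcal/mol.

For the trimethylsilyl member the barrier in the gas phase is 46.2 kcal/mol, for the acetyl member it is 50.4 kcal/mol; the gap is 4.2 kcal/mol, and the lower barrier is the trimethylsilyl member's.

The trimethylsilyl member's barrier stands at 48.8 kcal/mol and the acetyl member's at 53.5 kcal/mol in a conductor-like polarizable continuum model of toluene; the gap is 4.7 kcal/mol, and the lower barrier is the trimethylsilyl member's.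

The trimethylsilyl member's barrier moves by +2.6 kcal/mol from the gas phase to the conductor-like model of toluene, the acetyl member's by +3.1 kcal/mol; with its sign, as the acetyl member's barrier less the trimethylsilyl member's, the gap reads +4.2 kcal/mol and then +4.7 kcal/mol: a move of 0.5 kcal/mol.

With 202 pairs of 139 reactions of this class counted, a gap moves by 0.4 kcal/mol in the median where a barrier moves by 2.7 kcal/mol (sizes alone), and by 0.9 kcal/mol or less in eight pairs of ten; the order that is called in the gas phase, in 139 pairs, stands in the conductor-like model of toluene in 134, is turned round in none and is too close to call in 5; the count takes in this pair too.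

Should a further pair of this class come up, the gap in the gas phase stands for the gap in the conductor-like model of toluene, give or take 0.9 kcal/mol in eight cases of ten; against a gap's 0.4 kcal/mol, a barrier's own median move is 2.7 kcal/mol: twice as much or more; what is counted is what the change of medium does to a pair's gap, not the error of the continuum model.

For this pair the gap's move is 0.5 kcal/mol: within the 0.9 kcal/mol that covers eight cases of ten; and the order stands: the lower barrier is the trimethylsilyl member's in the gas phase and in the conductor-like model of toluene.

How often such an estimate holds was counted on some computed cases of the class; for further cases it may hold less often.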